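Two bonds have to be made in `Fc1ccc([N:5]=[N+:3]=[N-:7])cc1.CN(C)C(=O)[C:1]#[N:8]>>CN(C)C(=O)[c:1]1[n:5](-c2ccc(F)cc2)[n:3][n:7][n:8]1`: N5-C1 and N7-N8. N5 is the azide nitrogen that carries the fluorophenyl ring, and N7 is the far end of the azide. C1 is the carbon of the cyano group, which also bears the dimethylamide group, and N8 is the nitrogen of that cyano group. No bond is drawn as breaking outright. The azide chain and the cyano group both survive into the product, where N3-N7 and C1-N8 are ring bonds. The product carries a five-membered ring of one carbon and four nitrogens, with the fluorophenyl ring on one nitrogen and the dimethylamide group on the carbon. The step drawn here, read from left to right, is a 1,3-dipolar cycloaddition of an organic azide to a cyano group.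

As a synthetic chemist I want a figure for the climb to the saddle point, and several questions stand open. How high is that climb from the two starting molecules? Where does the count begin: with the molecules apart, or with the pair already sitting in a complex? Does the figure move when the same structures go to other levels of theory? What does a solvent model do to it?

What follows is electronic energy at ωB97M-V/def2-TZVP on geometries from B3LYP-D3(BJ)/def2-SVP in the gas phase, with each barrier counted from the separated molecules, wherever nothing else is named. Taken that way, the climb comes out as a barrier of 21.5 kcal/mol at ωB97M-V/def2-TZVP//B3LYP-D3(BJ)/def2-SVP in the gas phase, in electronic energy, above the separated molecules. The two molecules can also settle into a complex on the way to the saddle point, and that minimum is a starting point of its own. The same saddle point carries a barrier of 28.9 kcal/mol at ωB97M-V/def2-TZVP//B3LYP-D3(BJ)/def2-SVP in the gas phase, in electronic energy, above the complex of the two partners. How far apart do the two zeros lie? Counted from the complex of the two partners the barrier in electronic energy at B3LYP-D3(BJ)/def2-SVP in the gas phase is 9.1 kcal/mol higher than counted from the separated molecules. The depth of the complex is no sharp number here: in a double-zeta basis close partners borrow each other's basis functions, and that lowers both the complex and the transition state by a few kcal/mol against the separated molecules.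

Now the level of theory. What does each method make of the same structures? One set of structures, the saddle point and the minima on both sides as optimised at B3LYP-D3(BJ)/def2-SVP, gives a barrier in electronic energy above the separated molecules in the gas phase of 16.7 kcal/mol at B3LYP-D3(BJ)/def2-SVP, 24.9 kcal/mol at B3LYP/6-31G(d), 15.3 kcal/mol at B3LYP-D3(BJ)/6-31G(d), 20.3 kcal/mol at M06-2X/6-31G(d) and 21.5 kcal/mol at ωB97M-V/def2-TZVP. Set against the level of the geometries, going from B3LYP-D3(BJ)/def2-SVP to B3LYP/6-31G(d)//B3LYP-D3(BJ)/def2-SVP, in electronic energy in the gas phase, raises the barrier, counted from the separated molecules, by 8.2 kcal/mol. Next, going from B3LYP-D3(BJ)/def2-SVP to B3LYP-D3(BJ)/6-31G(d)//B3LYP-D3(BJ)/def2-SVP, in electronic energy in the gas phase, lowers the barrier, counted from the separated molecules, by 1.4 kcal/mol. Then, going from B3LYP-D3(BJ)/def2-SVP to M06-2X/6-31G(d)//B3LYP-D3(BJ)/def2-SVP, in electronic energy in the gas phase, raises the barrier, counted from the separated molecules, by 3.6 kcal/mol.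

Solvent models come last, two for each of two solvents. At B3LYP-D3(BJ)/def2-SVP, in electronic energy, a conductor-like polarizable continuum model of acetonitrile in place of the gas phase moves the barrier, counted from the separated molecules, by 0.9 kcal/mol: the two values count as about the same, and at B3LYP-D3(BJ)/def2-SVP, in electronic energy, the SMD (solvation model based on density) continuum model of acetonitrile in place of the gas phase moves the barrier, counted from the separated molecules, by 0.1 kcal/mol: the two values count as about the same. The second solvent comes next: at B3LYP-D3(BJ)/def2-SVP, in electronic energy, a conductor-like polarizable continuum model of toluene in place of the gas phase moves the barrier, counted from the separated molecules, by 0.6 kcal/mol: the two values count as about the same, and at B3LYP-D3(BJ)/def2-SVP, in electronic energy, the SMD (solvation model based on density) continuum model of toluene in place of the gas phase moves the barrier, counted from the separated molecules, by 0.1 kcal/mol: the two values count as about the same.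

Where does the step lead? The ring closure delivers a -21.8 kcal/mol reaction energy at B3LYP-D3(BJ)/def2-SVP in the gas phase, in electronic energy, between the minima at the two ends of the path. The path ends with a -25.4 kcal/mol reaction energy at ωB97M-V/def2-TZVP//B3LYP-D3(BJ)/def2-SVP in the gas phase, in electronic energy, between the minima at the two ends of the path.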